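The question is which bonds change in the step `CCC(=O)/[CH:9]=[CH:5]/[O:2][CH2:4]/[CH:1]=[CH:8]/C>>CCC(=O)[C@@H:9]([C@@H:8](C)[CH:1]=[CH2:4])[CH:5]=[O:2]`, and what barrier the calculation gives for it.

On the left, C9 carries the propanoyl group, a ketone carbonyl with an ethyl chain behind it, and C9 stands in a double bond to C5. C5 carries one hydrogen and the oxygen O2, so this double bond bears the ketone at one carbon and the ether oxygen at the other. On its far side O2 is joined to the methylene carbon C4, and C4 is bonded to C1. C1 stands in a second double bond to C8, and C8 carries a methyl group. Read along the chain, C9, C5, O2, C4, C1 and C8 make an open string of six atoms with a double bond at each end, and the molecule as drawn holds no ring.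

On the right, C9 and C8 are bonded to each other, and that is where the string closes up. C9-C8 forms. O2-C4 breaks, and the molecule is then a single carbon chain with the ether link gone. C5-O2 rises to a double bond, so C5 becomes an aldehyde carbon. C4-C1 rises to a double bond, so C4 becomes the methylene end of a vinyl group on C8. C9-C5 drops to a single bond, and C1-C8 drops to a single bond. C9 now carries the propanoyl group, the aldehyde carbon C5 and C8, and C8 carries the methyl group and the vinyl group. Both are stereocentres as drawn. The ketone and the methyl group appear unchanged on both sides. All six changes belong to the same step. At its saddle point the six reacting atoms form a ring of six atoms, boat-shaped, and the ketone carbonyl is s-cis to the C9-C5 bond.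

The height of that saddle point comes next.

No structure was relaxed in a solvent: each number there rests on single points at the gas-phase geometries and is set against the gas phase; energies are electronic, at B3LYP-D3(BJ)/def2-SVP, the barrier counted from the minimum at the reactant end of the path; 0.5 kcal/mol or less counts as about the same.

For this rearrangement the calculation gives a barrier of 29.7 kcal/mol in the gas phase.

In acetonitrile the conductor-like model lowers the barrier by 1.8 kcal/mol and SMD lowers it by 1.2 kcal/mol.

In toluene the conductor-like model lowers the barrier by 0.9 kcal/mol and SMD lowers it by 0.3 kcal/mol: the second counts as about the same as in the gas phase.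

In the conductor-like model the barrier comes out 0.9 kcal/mol lower in acetonitrile than in toluene.

By charge is meant the IAO charge.

The labelled atoms are C9, C5, O2, C4, C1 and C8 of the chain as drawn: at them C9-C8 forms, O2-C4 breaks, C5-O2 and C4-C1 rise to double bonds, and C9-C5 and C1-C8 drop to single bonds.

At the transition state the labelled atoms bear 0.14 e more charge, signs aside, than at the reactant end of the path.

Take 100 steps computed alike whose labelled atoms bear over 0.10 e more charge, signs aside, at the transition state: acetonitrile in the conductor-like model lowers the barrier in 64 of them, leaves it about the same in 20 and raises it in 16; this step is among the 64 with the lower barrier; in SMD acetonitrile lowers this step's barrier.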